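`Fc1cccc([N:9]=[N+:2]=[N-:5])c1.FC(F)(F)C[C:8]#[CH:6]`

Trust nothing that cannot be read off the drawing. The azide nitrogen N9 carries a phenyl ring with a fluorine meta to it. N9 is joined to N2, and N2 to the terminal N5, which carries no group at all. N2 bears the formal positive charge and N5 the formal negative charge. In the alkyne, C6 is the terminal carbon and holds one hydrogen. C8, its partner in the triple bond, holds a methylene group, and that methylene holds a trifluoromethyl group.

Drawn in full, the step is `Fc1cccc([N:9]=[N+:2]=[N-:5])c1.FC(F)(F)C[C:8]#[CH:6]>>Fc1cccc(-[n:9]2[n:2][n:5][c:8](CC(F)(F)F)[cH:6]2)c1`. The right-hand side carries a five-membered ring of three nitrogens and two carbons. Compare the labels across the arrow: N9-C6 is a new bond and N5-C8 is a new bond. So the aryl-bearing N9 is bonded to the terminal carbon C6, and the unsubstituted end N5 to C8, the carbon with the methylene group. The fluorine stands on the ring, and the trifluoromethyl group stands one methylene away from C8. The drawing shows this one pairing of ends and nothing about how it comes about.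

The step drawn here, read from left to right, is a 1,3-dipolar cycloaddition of an azide to an alkyne.

Heights and distances lie beyond the drawing and come from the calculation alone. Here energies are given in electronic energy at B3LYP-D3(BJ)/def2-SVP in the gas phase and a barrier is counted from the complex of the two partners, unless something else is named. Throughout, bond orders are Wiberg bond orders in the IAO basis.

A sceptic goes straight to the atom pairs in the two new bonds. How far apart do N9 and C6 stand, and N5 and C8, near the start? In the calculation, 4% of the way along the stretch of the path in which the bonds change, the electronic energy at B3LYP-D3(BJ)/def2-SVP in the gas phase lies 14.3 kcal/mol above the complex of the two partners; N9-C6 measures 2.44 Å (bond order 0.08), N5-C8 measures 2.51 Å (0.08).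

C6 and C8 remain the carbons to check, N9 and N5 the nitrogens. Where on the way does the top of the climb stand? The transition state lies at 31% of the stretch of the path in which the bonds change. How far have the two forming bonds come at that place? At the transition state the two forming bonds stand, on average, at 22% of their change in bond order; under 40% counts as early and over 60% as late, so it is early; the per cent of the stretch measures something else, the place on the way.

What does that place cost in energy? The climb comes out as a barrier of 19.2 kcal/mol at B3LYP-D3(BJ)/def2-SVP in the gas phase, in electronic energy, above the complex of the two partners. Right beside it stands a barrier of 23.4 kcal/mol at ωB97M-V/def2-TZVP//B3LYP-D3(BJ)/def2-SVP in the gas phase, in electronic energy, above the complex of the two partners.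

Past the top, what do N9-C6 and N5-C8 show? Along the computed path, 76% of the way along the stretch of the path in which the bonds change, the electronic energy at B3LYP-D3(BJ)/def2-SVP in the gas phase lies 15.4 kcal/mol below the complex of the two partners; N9-C6 measures 1.75 Å (bond order 0.89), N5-C8 measures 1.57 Å (1.01).

At 76% of that stretch the path is not yet at its end: the energy there lies 52.3 kcal/mol above the minimum at the product end of the path. The calculation gives a reaction energy of -67.7 kcal/mol at B3LYP-D3(BJ)/def2-SVP in the gas phase, in electronic energy, between the minima at the two ends of the path.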